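Which bonds have to be made and broken in `COC(=O)[CH:3]=[N+:2]=[N-:5].C/[N:8]=[CH:9]/CCC#N>>COC(=O)[C@@H:3]1[N:2]=[N:5][N:8](C)[C@H:9]1CCC#N`? As drawn, from left to right, this step is a 1,3-dipolar cycloaddition of a diazo compound to an imine.

Two bonds form: C3-C9 and N5-N8. No atom leaves either molecule, and every atom on the left of the arrow stands in the one product on the right. No bond breaks outright. C3-N2 drops to a single bond, and C9-N8 drops to a single bond.

What does the diazo compound bring to these bonds? It is methyl diazoacetate, and its reacting chain runs C3, N2, N5. C3 bears one hydrogen and the methyl ester group. N2 carries a formal positive charge. N5 carries a formal negative charge and stands at the end of the chain, with no further substituent. As drawn, N2-N5 is a double bond in this molecule and a double bond in the product.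

What does the imine bring? Its double bond is C9-N8. N8 bears a methyl group. C9 bears one hydrogen and a chain of two methylene groups that ends in the cyano group. The cyano group and the ester group appear on the right of the arrow as they stand on the left.

Which end meets which? The carbon C3 of the diazo compound pairs with the carbon C9 of the imine, and the terminal nitrogen N5 pairs with the imine nitrogen N8.

What is new in the product? A ring of five atoms now runs C3, N2, N5, N8, C9. The formal charges are gone, and C3 and C9 are stereocentres, each with its configuration drawn.

On geometries from B3LYP-D3(BJ)/def2-SVP throughout: electronic energies in the gas phase, with barriers from the separated molecules. The barrier of this step: 23.5 kcal/mol at M06-2X/def2-TZVP; 21.1 kcal/mol at ωB97M-V/def2-TZVP; the move, -2.4 kcal/mol. Among the 46 steps of its class computed alike the median move is -1.7 kcal/mol; between -2.4 kcal/mol and -0.9 kcal/mol lie eight of ten: this step lies at the lower edge of that span. The barrier at M06-2X/def2-TZVP with the class's median added came within 0.8 kcal/mol of the barrier at ωB97M-V/def2-TZVP in eight of ten or more of these steps: allow for as much on a next step of the class. This step's own sum, 21.8 kcal/mol, misses its barrier at ωB97M-V/def2-TZVP by 0.7 kcal/mol: within the allowance; with nothing added the two barriers lie 2.4 kcal/mol apart; this step is one of the 46 steps counted.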